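`COC(=O)[C:4]1=[C:10](c2ccccc2Cl)[N:2](C)[C:6](=[O:8])[C:3]1=[O:5]`

Start with what sits on the drawn ring. The starting material is a five-membered ring with two neighbouring carbonyl groups. N2 carries a methyl group. C10 carries a phenyl ring with a chlorine beside the point of attachment. C4 carries the ester group. C3 bears O5 and C6 bears O8, and C6 sits between N2 and C3. The reaction as drawn is `COC(=O)[C:4]1=[C:10](c2ccccc2Cl)[N:2](C)[C:6](=[O:8])[C:3]1=[O:5]>>COC(=O)[C:4](/[C:10](c1ccccc1Cl)=[N:2]/C)=[C:3]=[O:5].[C-:6]#[O+:8]`.

As drawn, from left to right, this step is a loss of carbon monoxide from a pyrrole-2,3-dione to an imidoylketene.

Two bonds break, N2-C6 and C6-C3, and C6 leaves with O8. In the open chain N2-C10 rises to a double bond and C4-C10 drops to a single bond, while C3-C4 rises to a double bond in the ketene unit with O5, and C6-O8 rises to a triple bond in the carbon monoxide.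

The forecaster reasoned that the amide bond N2-C6 would resist stretching. It reasoned that C6-C3 would be weak as a link between two adjacent carbonyl carbons. C6-C3 was expected to lengthen first, and the nitrogen would hold C6 until N2-C6 let go. The forecaster pictured a path in two stages: bond cleavage, then departure of the fragment. The forecaster argued that losing an amide bond and a ring would cost energy, and that the stable products should offset part of that cost. The forecaster concluded that the transition state would sit near the middle of the path.

Now to the computed path. Bond orders are Wiberg bond orders in the IAO basis. For the energies that come next, unless something else is named, an energy here is an electronic energy at B3LYP-D3(BJ)/def2-SVP in the gas phase, and a barrier is counted from the minimum at the reactant end of the path. In the calculation, the two bonds to watch are N2-C6 and C6-C3: at 3% of the stretch of the path in which the bonds change the electronic energy at B3LYP-D3(BJ)/def2-SVP in the gas phase is 11.3 kcal/mol above the minimum at the reactant end of the path, with N2-C6 at 1.43 Å (bond order 1.04), C6-C3 at 1.71 Å (0.78).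

Where does the transition state lie? The transition state lies at 55% of the stretch of the path in which the bonds change. The blind forecast that the transition state would be central does not hold: judged by how far the bond changes have come, the transition state is late. The climb to the saddle point amounts to a barrier of 45.7 kcal/mol in electronic energy above the minimum at the reactant end of the path at B3LYP-D3(BJ)/def2-SVP in the gas phase. The other figure for the same climb is a barrier of 43.1 kcal/mol in electronic energy above the minimum at the reactant end of the path at ωB97M-V/def2-TZVP//B3LYP-D3(BJ)/def2-SVP in the gas phase. On the height of the climb, the blind forecast of 32.0 kcal/mol for the barrier in electronic energy above the minimum at the reactant end of the path at B3LYP-D3(BJ)/def2-SVP in the gas phase came out 13.7 kcal/mol too low.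

Do N2-C6 and C6-C3 change together or one after the other? The blind forecast that C6-C3 would change before N2-C6 along the path stays open: the calculation does not settle it. For the two bonds, N2-C6 is half changed at 36% of the stretch of the path in which the bonds change, and C6-C3 is half changed at 40% of that stretch. As for the shape of the path, the blind forecast that the path would run in two stages does not hold: the path runs in one stage.

Now the atom to look at is C6, with its two bonds to N2 and C3: at 97% of the stretch of the path in which the bonds change the electronic energy at B3LYP-D3(BJ)/def2-SVP in the gas phase is 40.6 kcal/mol above the minimum at the reactant end of the path, with N2-C6 at 2.50 Å (bond order 0.11), C6-C3 at 2.78 Å (0.03).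

At 97% of that stretch the path is not yet at its end: the energy there lies 5.9 kcal/mol above the minimum at the product end of the path. For the whole step the calculation gives a reaction energy of 34.7 kcal/mol in electronic energy between the minima at the two ends of the path at B3LYP-D3(BJ)/def2-SVP in the gas phase. B3LYP-D3(BJ)/def2-SVP puts this step's reaction energy too high: on the same geometries ωB97M-V/def2-TZVP gives +26.0 kcal/mol.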